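`COC[C@H:2](C)[C:5](=O)[N:4]=[N+:9]=[N-:1]>>COC[C@H:2](C)[N:4]=[C:5]=O.[N:9]#[N:1]`

`CC(C)C[C@@H:2](C)[C:5](=O)[N:4]=[N+:9]=[N-:1]>>CC(C)C[C@@H:2](C)[N:4]=[C:5]=O.[N:9]#[N:1]`

Each of the two reactions drawn here, read from left to right, is a Curtius rearrangement.

What stays the same in the methoxymethyl member and the isobutyl member is the reacting core. Each reactant is an acyl azide: C5 carries a carbonyl oxygen and is joined by a single bond to N4, and N4 opens the azide chain of N4, N9 and N1, with the formal positive charge on N9 and the formal negative charge on N1. C5 is also bonded to C2, a stereocentre that bears a hydrogen and a methyl group in both members.

The bond changes as drawn are common to the two reactions. C2-N4 forms, C2-C5 breaks and N4-N9 breaks. In the same step, C5-N4 rises to a double bond, and N9-N1, drawn double in the reactant, is drawn triple in the product. The products of each reaction are an isocyanate, in which C2 bears N4 and C5 is doubly bonded to both N4 and the oxygen, and dinitrogen, made up of N9 and N1.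

The one group that is changed stands on C2: a methoxymethyl group in the methoxymethyl member, an isobutyl group in the isobutyl member. It sits directly on a reacting atom, one that gains a bond to N4 and loses its bond to C5.

A barrier means, for both members, the height above the reactant at its lowest located minimum; the energies in both media rest on the geometries optimised in the gas phase; the kind of energy and the level stay the same throughout: electronic energy, at B3LYP-D3(BJ)/def2-SVP; which barrier is the lower is said only for gaps over 1.0 kcal/mol.

The methoxymethyl member comes to a barrier of 35.7 kcal/mol in the gas phase, the isobutyl member to one of 33.7 kcal/mol; the isobutyl member's is the lower by 2.0 kcal/mol.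

In a conductor-like polarizable continuum model of acetonitrile the calculation gives 34.2 kcal/mol for the methoxymethyl member and 32.5 kcal/mol for the isobutyl member; the isobutyl member's is the lower by 1.7 kcal/mol.

Going from the gas phase to the conductor-like model of acetonitrile, the barrier of the methoxymethyl member moves by -1.5 kcal/mol, that of the isobutyl member by -1.2 kcal/mol; with its sign, as the isobutyl member's barrier less the methoxymethyl member's, the gap reads -2.0 kcal/mol and then -1.7 kcal/mol: a move of 0.3 kcal/mol.

Among 238 counted pairs that 183 reactions of the class form, a single barrier moves by a median of 1.4 kcal/mol, the gap of a pair by a median of 0.3 kcal/mol, signs left aside; eight of ten gaps stay within 0.7 kcal/mol; of the 100 pairs with a called gap in the gas phase the order is the same in the conductor-like model of acetonitrile for 85, the other way round for none and too close to call for 15; this pair is among those counted.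

For a further pair of this class, take the gap in the gas phase as the estimate of the gap in the conductor-like model of acetonitrile, usually to within 0.7 kcal/mol; a barrier by itself moves by 1.4 kcal/mol in the median, at least twice as far as a gap (0.3 kcal/mol); these numbers are on the change of medium alone, not on how true the continuum model is.

With 0.3 kcal/mol, the move of this pair's gap lies within the allowance of 0.7 kcal/mol; the pair's order holds: the isobutyl member has the lower barrier in the gas phase and in the conductor-like model of acetonitrile.

How often such an estimate holds was counted on some computed cases of the class; for further cases it may hold less often.

Outside that comparison, on the same geometries, the more reliable ωB97M-V/def2-TZVP gives gas-phase barriers of 27.9 kcal/mol for the methoxymethyl member and 25.8 kcal/mol for the isobutyl member.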